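Look first at what hangs on the reacting atoms of `C[C:9](=O)[NH:4]/[C:6](O)=[CH:1]\O`. N4 carries one hydrogen and sits between two carbons: C9, the carbonyl carbon of an acetyl group, and C6, which bears a hydroxyl group. C6 is drawn with a double bond to C1, and C1 has a hydroxyl group and a hydrogen of its own. You have an acetyl group on nitrogen, and next to that nitrogen a carbon-carbon double bond with an oxygen on each carbon.

Where can the acetyl group go? The data set holds two answers, and in both the bond N4-C9 breaks. In channel 1, `C[C:9](=O)[NH:4]/[C:6](O)=[CH:1]\O>>C[C:9](=O)[C@:6]1(O)[C@H:1](O)[NH:4]1`, the bond C6-C9 forms and the bond N4-C1 forms, so a three-membered ring of N4, C6 and C1 closes in the product `C[C:9](=O)[C@@:6]1(O)[NH:4][C@H:1]1O`, and C6-C1 drops to a single bond. In channel 2, `C[C:9](=O)[NH:4]/[C:6](O)=[CH:1]\O>>[H]/[N:4]=[C:6](\O)[CH:1](O)[C:9](C)=O`, the bond C9-C1 forms, N4-C6 rises to a double bond and C6-C1 drops to a single bond, which gives the open-chain product `[H]/N=C(\O)C(O)C(C)=O`. In each channel the reacting atoms at the saddle point make a ring of four.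

What would you say from the drawings alone? A forecaster who saw only the structures reasoned that C1 should be well suited to attack the acetyl carbon. It reasoned that the acetyl group could be shared between N4 and C1 in a compact arrangement, and that the conjugation given up would be traded for a new carbon-nitrogen double bond. For channel 1 the forecaster argued that the small ring would be costly, and that both alkene carbons would have to pyramidalise at once. It thought that the conjugation lost there would go uncompensated. The forecaster expected that channel 2 would have the clearly lower barrier, and it guessed a size for the gap.

Now to the saddle points. One convention before we talk about how far bonds have come: bond orders are Wiberg bond orders in the IAO basis, at B3LYP-D3(BJ)/def2-SVP on the data set's geometries. For channel 1 the calculation gives lengths of 1.57 Å for C6-C9 and 2.13 Å for N4-C1 and 1.54 Å for N4-C9 at the transition state of channel 1. How far has each bond changed there? The calculation finds that C6-C9 has made 79% of its change in bond order, that N4-C1 has made 30% of its change in bond order, and that N4-C9 has made 35% of its change in bond order. On the acetyl carbon's two partners: at the transition state of channel 1, N4-C9 is less advanced than C6-C9. On the two new bonds: at the transition state of channel 1, N4-C1 is less advanced than C6-C9.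

Turn to channel 2, where the calculation gives lengths of 2.01 Å for C9-C1 and 1.54 Å for N4-C9 at the transition state of channel 2. On the shares of change: C9-C1 has made 47% of its change in bond order, and N4-C9 has made 36% of its change in bond order. On the position of the two saddle points, the transition state is central in both channels.

How high do you have to climb? For that you need a convention: energies are given in electronic energy at B3LYP-D3/TZVP in the gas phase, unless something else is named, and a barrier is counted from the reactant as the data set optimised it on its own. The energies are the RGD1 data set's own, at B3LYP-D3/TZVP; the set assigned each saddle point to its reaction with a trained classifier and reports no path followed from any of them at a DFT level; bond orders and charges are ours, at B3LYP-D3(BJ)/def2-SVP on the data set's geometries. On which barrier lies where: the blind forecast that channel 2 would have the lower barrier holds: the barrier in electronic energy at B3LYP-D3/TZVP in the gas phase (above the reactant as the data set optimised it on its own) on channel 1, 84.2 kcal/mol, is higher than that on channel 2, 48.8 kcal/mol. By the calculation, the barrier in electronic energy at B3LYP-D3/TZVP in the gas phase (above the reactant as the data set optimised it on its own) of channel 2 lies 35.4 kcal/mol below that of channel 1. The verdict follows: channel 2 is favoured over channel 1, of the channels that the data set holds from this reactant. On the size of that gap: the blind forecast of 12.0 kcal/mol for the gap by which channel 2 would lie below the other, both barriers taken in electronic energy at B3LYP-D3/TZVP in the gas phase (above the reactant as the data set optimised it on its own), came out 23.4 kcal/mol too small. And the two product sides? According to the calculation, the reaction energy in electronic energy at B3LYP-D3/TZVP in the gas phase (between the molecules of the two sides, each as the data set optimised it on its own) on channel 1, 24.3 kcal/mol, is higher than that on channel 2, -1.2 kcal/mol.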